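The bonds to be made and broken stand in the step as drawn, `Fc1cccc([N:5]=[N+:7]=[N-:4])c1.C[C:9]1=[CH:2]C1>>C[C@:9]12C[C@H:2]1[N:4]=[N:7][N:5]2c1cccc(F)c1`. The step drawn here, read from left to right, is a 1,3-dipolar cycloaddition of an azide to an alkene. N5-C9 forms between the nitrogen that bears the aryl ring and the alkene carbon that bears the methyl group, and N4-C2 forms between the terminal nitrogen and the alkene carbon that bears a hydrogen. N5-N7 drops to a single bond, and C9-C2 drops to a single bond. The azide on the left is an aryl azide: a benzene ring with a fluorine atom meta to a chain of three nitrogens, with a formal positive charge on the central N7 and a formal negative charge on the terminal N4. Its partner is a cyclopropene, a three-membered carbon ring whose third atom is a methylene carbon. The product is a neutral bicycle, in which a five-membered ring of N5, N7, N4, C2 and C9 is fused to the three-membered ring along the bond between C9 and C2. In that product C9 carries the methyl group, the methylene carbon, C2 and N5, while C2 carries one hydrogen, the methylene carbon, C9 and N4. The five-membered ring has a double bond between N4 and N7.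

A reaction energy is the difference between the separate, relaxed molecules of the two sides; the energies are electronic, in the gas phase; one set of geometries, optimised at B3LYP-D3(BJ)/def2-SVP, serves both levels. At B3LYP-D3(BJ)/def2-SVP this step's reaction energy is -51.4 kcal/mol; at ωB97M-V/def2-TZVP it is -54.4 kcal/mol: a shift of -3.0 kcal/mol. For this class (636 counted steps), shifts run from -3.9 kcal/mol to -1.6 kcal/mol in eight cases of ten, with a median of -2.8 kcal/mol; this step, one of those counted, lies inside that span. With a further step of this class in hand, the class's rule gives its reaction energy at ωB97M-V/def2-TZVP as the one at B3LYP-D3(BJ)/def2-SVP less 2.8 kcal/mol, with a margin of 1.2 kcal/mol, that span's farthest reach from its median; such a margin covers the move from one level to the other and says nothing of the error left at the second. Worked on this step, -51.4 kcal/mol less 2.8 kcal/mol makes -54.2 kcal/mol, against -54.4 kcal/mol at ωB97M-V/def2-TZVP; 0.2 kcal/mol apart, inside the margin.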